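In `CCO[C:7](=O)[O:2]/[CH:6]=[CH:4]\[CH:8]=[N:1]\C>>CCO[C:7](=O)[N:1](C)/[CH:8]=[CH:4]\[CH:6]=[O:2]`, where N1-C7 forms and O2-C7 breaks, what is each molecule and what changes in the drawn bonds between the two reacting ends?

As drawn, from left to right, this step is a 1,5-shift of an acyl group from oxygen to nitrogen.

The reactant is an open chain with O2 at one end and N1 at the other, joined through the three carbons C6, C4 and C8. O2 carries the acyl group, an ethoxycarbonyl group with C7 as its carbonyl carbon, and the oxygen-bearing end of the chain is an enol carbon, C6. The reactant is therefore a carbonate of an enol. N1 is the nitrogen of an imine and carries a methyl group, drawn trans to C4 across N1-C8. The double bond C4-C6 is drawn cis, with O2 and C8 on the same side.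

The product is a carbamate: the ethoxycarbonyl group stands on N1, and O2 is the oxygen of an aldehyde at the other end of the chain. Along the chain, N1-C8 drops to a single bond, C8-C4 rises to a double bond, C4-C6 drops to a single bond and C6-O2 rises to a double bond. The new double bond C8-C4 is drawn cis, with N1 and C6 on the same side. No atom in either drawing bears a formal charge.

Everything here is at B3LYP-D3(BJ)/def2-SVP in the gas phase, the geometries and harmonic frequencies too; both reaction energies are differences between the reactant and the product, each at its lowest located minimum, product side less reactant side; throughout this class one molecule becomes another. This step has an electronic reaction energy of -12.3 kcal/mol; with zero-point energy it stands at -11.7 kcal/mol: a correction of +0.6 kcal/mol. The correction is a change in zero-point energy, the energy that every vibration keeps even at absolute zero: no molecule is gained or lost here, so the correction reflects stiffer or softer vibrations, not more or fewer of them. Leaving the class aside and counting all 14,077 computed steps in which one molecule becomes another, none larger than 26 non-hydrogen atoms, the correction has a median of 0.0 kcal/mol, and four in five lie between -0.9 kcal/mol and +1.8 kcal/mol; so a step of no known class is estimated by its electronic reaction energy unchanged, with 1.8 kcal/mol as the margin. Counting this class alone, 156 steps give a median correction of +0.8 kcal/mol, four in five between +0.3 kcal/mol and +1.3 kcal/mol; the step told here stands inside that range. The finer rule puts the reaction energy with zero-point energy of a further step of the class at its electronic reaction energy plus 0.8 kcal/mol, margin 0.5 kcal/mol (how far that range reaches from its median); it is the correction's spread that the margin measures: how accurate the reaction energy is at this level is another matter. On this step the coarser rule adds nothing: -12.3 kcal/mol against -11.7 kcal/mol computed, 0.6 kcal/mol apart, inside the coarser rule's margin of 1.8 kcal/mol. The class's rule on this step: -12.3 kcal/mol plus 0.8 kcal/mol gives -11.5 kcal/mol, 0.2 kcal/mol from the computed -11.7 kcal/mol, inside the class's margin of 0.5 kcal/mol; here the class's rule comes nearer.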